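`Fc1c(F)c(F)c(-c2cc[n:3]cc2)c(F)c1F.C[C:7](=[O:2])[O:9][OH:1]`

The nitrogen N3 of the pyridine `Fc1c(F)c(F)c(-c2ccncc2)c(F)c1F` carries no substituent of its own, and a pentafluorophenyl group stands on the ring carbon opposite it. In the peracid `C[C:7](=[O:2])[O:9][OH:1]`, C7 bears a methyl group and the doubly bonded O2. The same carbon is joined to O9, which is linked to O1, and O1 carries H1. The whole step is `Fc1c(F)c(F)c(-c2cc[n:3]cc2)c(F)c1F.C[C:7](=[O:2])[O:9][OH:1]>>Fc1c(F)c(F)c(-c2cc[n+:3]([O-:1])cc2)c(F)c1F.C[C:7]([OH:2])=[O:9]`. As drawn, from left to right, this step is an oxidation of a pyridine at nitrogen to its N-oxide by a peracid. Two bonds form, N3-O1 and H1-O2, and two break, O1-H1 and O1-O9. C7-O2 drops to a single bond and O9-C7 rises to a double bond.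

What should the structures alone lead one to expect? The forecaster reasoned that the pentafluorophenyl ring would pull on the nitrogen lone pair and make attack on O1 harder than in plain pyridine. The twist of that ring was thought to limit the effect. The proton moving from O1 to O2 should spread charge and ease the climb. The forecaster expected a barrier somewhat above that of plain pyridine with the same peracid. The forecaster argued that exchanging the weak oxygen-oxygen bond for a strong nitrogen-oxygen bond should release much energy. The electron-poor pyridine should trim that release only slightly.

How high is the saddle point? What follows is electronic energy at ωB97M-V/def2-TZVP on geometries from B3LYP-D3(BJ)/def2-SVP in the gas phase, with each barrier counted from the separated molecules, wherever nothing else is named. For this step the calculation finds a 24.0 kcal/mol barrier above the separated molecules, in electronic energy at ωB97M-V/def2-TZVP//B3LYP-D3(BJ)/def2-SVP in the gas phase. The blind forecast of 18.5 kcal/mol for the barrier in electronic energy above the separated molecules at ωB97M-V/def2-TZVP//B3LYP-D3(BJ)/def2-SVP in the gas phase turned out 5.5 kcal/mol too low.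

From where is the count made? The complex of the two partners offers a second starting point, and the step has a 32.2 kcal/mol barrier above the complex of the two partners, in electronic energy at ωB97M-V/def2-TZVP//B3LYP-D3(BJ)/def2-SVP in the gas phase. How far apart do the two zeros lie? Counted from the complex of the two partners the barrier in electronic energy at B3LYP-D3(BJ)/def2-SVP in the gas phase is 13.1 kcal/mol higher than counted from the separated molecules. One caution: in a basis of this size each partner borrows the other's basis functions once the two are close, which lowers the complex and the transition state by a few kcal/mol against the separated molecules (basis-set superposition).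

What does the level of theory do on fixed structures? Keeping the structures of the saddle point and of the minima on both sides as B3LYP-D3(BJ)/def2-SVP gave them, the barrier in electronic energy above the separated molecules in the gas phase is 13.5 kcal/mol at B3LYP-D3(BJ)/def2-SVP, 25.6 kcal/mol at M06-2X/6-311+G(d,p), 21.0 kcal/mol at ωB97X-D/6-311+G(d,p), 23.7 kcal/mol at ωB97X-D/def2-TZVP and 24.0 kcal/mol at ωB97M-V/def2-TZVP. Each of three pairings starts from the level of the geometry. In the first, from B3LYP-D3(BJ)/def2-SVP to M06-2X/6-311+G(d,p)//B3LYP-D3(BJ)/def2-SVP the barrier, counted from the separated molecules, rises by 12.1 kcal/mol; both barriers are in electronic energy in the gas phase. In the second, from B3LYP-D3(BJ)/def2-SVP to ωB97X-D/6-311+G(d,p)//B3LYP-D3(BJ)/def2-SVP the barrier, counted from the separated molecules, rises by 7.5 kcal/mol; both barriers are in electronic energy in the gas phase. In the third, from B3LYP-D3(BJ)/def2-SVP to ωB97X-D/def2-TZVP//B3LYP-D3(BJ)/def2-SVP the barrier, counted from the separated molecules, rises by 10.2 kcal/mol; both barriers are in electronic energy in the gas phase.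

What does a continuum solvent do? Two models for each of two solvents answer this. At B3LYP-D3(BJ)/def2-SVP, in electronic energy, a conductor-like polarizable continuum model of acetonitrile in place of the gas phase lowers the barrier, counted from the separated molecules, by 5.1 kcal/mol; at B3LYP-D3(BJ)/def2-SVP, in electronic energy, the SMD (solvation model based on density) continuum model of acetonitrile in place of the gas phase lowers the barrier, counted from the separated molecules, by 3.8 kcal/mol. The second solvent comes next. At B3LYP-D3(BJ)/def2-SVP, in electronic energy, a conductor-like polarizable continuum model of toluene in place of the gas phase lowers the barrier, counted from the separated molecules, by 2.7 kcal/mol; at B3LYP-D3(BJ)/def2-SVP, in electronic energy, the SMD (solvation model based on density) continuum model of toluene in place of the gas phase lowers the barrier, counted from the separated molecules, by 2.1 kcal/mol.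

Where does the step lead? The path has a -26.7 kcal/mol reaction energy between the minima at the two ends of the path, in electronic energy at ωB97M-V/def2-TZVP//B3LYP-D3(BJ)/def2-SVP in the gas phase. The geometry's own level gives a -29.7 kcal/mol reaction energy between the minima at the two ends of the path, in electronic energy at B3LYP-D3(BJ)/def2-SVP in the gas phase. The two sides show a -21.7 kcal/mol reaction energy between the separate, relaxed molecules of the two sides, in electronic energy at ωB97M-V/def2-TZVP//B3LYP-D3(BJ)/def2-SVP in the gas phase. The blind forecast of -47.0 kcal/mol for the reaction energy in electronic energy between the separate, relaxed molecules of the two sides at ωB97M-V/def2-TZVP//B3LYP-D3(BJ)/def2-SVP in the gas phase turned out 25.3 kcal/mol too low.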